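`CC(C)[C:9]1=[CH:2][CH2:1][C:5](=O)[O:6][C@H:8]1C`

An isopropyl group sits on C9 and a methyl group on the neighbouring C8 in the reaction `CC(C)[C:9]1=[CH:2][CH2:1][C:5](=O)[O:6][C@H:8]1C>>CC(C)/[C:9]([CH:2]=[CH2:1])=[CH:8]/C.O=[C:5]=[O:6]`.

As drawn, from left to right, this step is a retro-hetero-Diels-Alder loss of carbon dioxide from a 3,6-dihydro-2-pyranone to a diene.

The reactant is a six-membered cyclic ester with one carbon-carbon double bond in its ring. The ring runs from the methylene carbon C1 to the carbonyl carbon C5, on to the ring oxygen O6, and then through C8 and C9 to C2. C8 carries one hydrogen as well as its methyl group and is a stereocentre as drawn; C9 carries no hydrogen, and C2 carries one. The product side holds two molecules: an open-chain diene and carbon dioxide. The carbon dioxide is made up of C5, O6 and the carbonyl oxygen. The diene chain is made up of C1, C2, C9 and C8. C1-C5 breaks and C8-O6 breaks, and no pair of atoms that is unbonded in the reactant becomes bonded. C1-C2 rises to a double bond, and C9-C8 rises to a double bond. C2-C9 drops to a single bond. O6-C5 rises to a double bond. The stereocentre at C8 is gone on the product side.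

The energies are electronic, in the gas phase; each reaction energy is taken between the separate, relaxed molecules of the two sides; both levels are run on one set of geometries, from B3LYP-D3(BJ)/def2-SVP. From B3LYP-D3(BJ)/def2-SVP to B3LYP-D3(BJ)/def2-TZVP this step's reaction energy goes from 6.0 kcal/mol to 0.0 kcal/mol, a shift of -6.0 kcal/mol. Among the 492 steps counted for this class, the shift has its median at -6.4 kcal/mol; -7.1 kcal/mol to -5.9 kcal/mol holds eight of ten; this step is among those counted and lies inside that span. On a further step of the class, its reaction energy at B3LYP-D3(BJ)/def2-SVP less 6.4 kcal/mol stands for the one at B3LYP-D3(BJ)/def2-TZVP, usually to within 0.7 kcal/mol, as far as that span reaches from the median; what the margin covers is the shift's spread among the counted steps, not the error of either level. Applied to this step, the rule turns 6.0 kcal/mol into -0.4 kcal/mol (less 6.4 kcal/mol); at B3LYP-D3(BJ)/def2-TZVP the calculation gives 0.0 kcal/mol; 0.4 kcal/mol apart, inside the margin.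

How often such an estimate holds was counted on some computed cases of the class; for further cases it may hold less often.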